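The drawn structures come before any number: `O=C(NC(=S)Nc1n[c:2]([Cl:1])cc(n1)OCC)c1oc(-c2ccccc2Cl)cc1.C[S-:9]>>N(c1nc(OCC)c[c:2]([S:9]C)n1)C(NC(=O)c1oc(-c2c(Cl)cccc2)cc1)=S.[Cl-:1]`. The substrate has a six-membered ring with two nitrogens. In that ring, C2 bears Cl1, and its two ring neighbours are a nitrogen and a carbon with one hydrogen. That carbon adjoins the ring carbon with the ethoxy group. The amino group with the thiourea chain sits on the ring carbon between the two nitrogens. S9 of the methanethiolate carries a methyl group and the negative charge.

In kind, the step is an attack by an anion at a halogen-bearing aromatic carbon.

The bond C2-S9 forms and the bond C2-Cl1 breaks. What could be expected before any calculation? The forecaster reasoned that both ring nitrogens could take up the negative charge, and that the ethoxy and amino groups would raise the cost of addition. It expected a single displacement with one transition state. The forecaster reasoned that the thiolate would cling to the acidic thiourea and amide hydrogens. It argued that part of this binding would be lost on moving to the ring carbon, and that this loss would raise the barrier. The forecaster expected C2-Cl1 to be moderately stretched at the transition state. It expected C2-S9 to be clearly longer there than in the product.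

Those are claims, so each needs its number. The two sides give the scale: the reactant has C2-Cl1 measuring 1.73 Å at the reactant end of the path, and the product has C2-S9 of length 1.75 Å in the path's last minimum. What does the saddle point look like? The optimised structure has lengths of 2.84 Å for C2-S9 and 1.74 Å for C2-Cl1 at the saddle point. The forecast of 2.22 Å for C2-S9 turned out 0.62 Å too short. On the breaking bond, the forecast of 1.97 Å for C2-Cl1 ended up 0.23 Å too long.

Lengths alone leave open how much bonding exists between these atoms. Wiberg bond orders and charges were computed with GFN2-xTB. The saddle point carries a C2-S9 bond order of 0.16 in the transition state and a C2-Cl1 bond order of 0.97. Which partner supplies the electrons? The methanethiolate has given up charge at the saddle point, and the substrate has taken up charge at the transition state.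

That leaves the energy, and a sceptic asks where it comes from. Energies and coordinates are those of the neural network potential OrbMol v2. Barriers count from the complex of the two partners, as gas-phase electronic energy, where nothing else is named. How high is the climb? The calculation arrives at a 15.7 kcal/mol barrier. The blind forecast of 14.0 kcal/mol for the barrier ended up 1.7 kcal/mol too low. And the balance of the whole step? For the substitution as drawn, the computation returns a -33.0 kcal/mol reaction energy, from one end of the path to the other, where the products stay together as one complex. One initial conformer lies behind the barrier. The potential was built to copy ωB97M-V with def2-TZVPD. The energy of the saddle point was lowered by three tenths of a kcal/mol, to match DFT on similar steps.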